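Look at what is drawn: `C(OC(=O)/[CH:7]=[CH:4]/c1c(O)c(ccc1)O)CCc1ccccc1.[cH:8]1[cH:3]o[cH:6][cH:9]1>>[C@@H:3]12[C@H:7](C(=O)OCCCc3ccccc3)[C@@H:4](c3cccc(c3O)O)[C@@H:6]([CH:9]=[CH:8]1)O2`. In the substrate, C7 and C4 share the double bond. C7 carries the ester group, and C4 carries the ring with two hydroxyl groups. In the furan, C6 and C3 are the carbons bonded to the ring oxygen, and C9 and C8 lie between them. In the product, C4-C6 and C7-C3 are new bonds, the oxygen bridges C6 and C3, and C9-C8 has risen to a double bond, while C7-C4, C6-C9 and C8-C3 have dropped to single bonds. The reaction is a Diels-Alder reaction.

What has to be known? How high does the barrier lie, and how long are C4-C6 and C7-C3 at the transition state? The forecaster saw the structures, the changing bonds, the method and the questions, and no number. The forecaster expected both new bonds to form in one event, at unequal rates. It reasoned that the ester group would polarise the alkene and would make C4 the more electrophilic end. C6 should then begin bonding to C4 first. The forecaster judged that the two hydroxyl groups on the aryl ring would weaken that polarisation, so it expected only moderate asynchrony, with C4-C6 the shorter distance.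

For the barrier, the forecaster reasoned that the furan would give up the stabilisation of its ring and that the alkene would lose conjugation with the aryl ring and the ester group. It argued that one acceptor would activate this disubstituted alkene only weakly. The forecaster also expected attraction between the partners in the gas phase to bring the barrier down.

What do the numbers rest on? Both geometries and energies stem from a neural network potential, OrbMol v2. The potential aims to copy ωB97M-V/def2-TZVPD. Energies and geometries both include a correction from a small network trained on related steps at the potential's target DFT level. Values are gas-phase electronic energy, counted from the separated molecules. How high does the barrier lie, then? The computation yields a 21.6 kcal/mol barrier. The blind guess of 22.0 kcal/mol for the barrier came out 0.4 kcal/mol too high. And the two sides of the step? Between them stands a -6.7 kcal/mol reaction energy, between the separated, relaxed molecules of the two sides. The path started from one initial conformer.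

What does the transition state look like? One definition has to come before any answer: GFN2-xTB yielded the Wiberg bond orders and the charges. The new bonds appear there as C4-C6 with a bond order of 0.39 at the saddle and C7-C3 with a bond order of 0.36. What of the bonds drawn in the reactants? The same structure has C7-C4 with a bond order of 1.37 in the transition state, C6-C9 with a bond order of 1.29 and C8-C3 with a bond order of 1.30. Beside these stands C9-C8 with a bond order of 1.56.

That leaves the distances. The calculation shows C4-C6 of length 1.57 Å at the product end of the path and a C4-C6 distance of 2.07 Å in the transition structure. The guess of 2.10 Å for C4-C6 lay 0.03 Å too long. And the bond between C7 and C3? The optimised structures show C7-C3 measuring 1.57 Å at the path's product end and a C7-C3 distance of 2.12 Å at the transition state. The guess of 2.40 Å for C7-C3 was 0.28 Å too long. The carbonyl group on the alkene lies away from the diene (exo), and the other approach is not told here.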